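`C=C/[CH:4]=[CH:5]\[CH:1]=[CH:2]/[CH2:9]c1ncco1`

H9-C4 has to be made and H9-C9 has to be broken in this reaction: `C=C/[CH:4]=[CH:5]\[CH:1]=[CH:2]/[CH2:9]c1ncco1>>C=C[CH2:4]/[CH:5]=[CH:1]\[CH:2]=[CH:9]\c1ncco1`. The step drawn here, read from left to right, is a [1,5]-sigmatropic hydrogen shift.

What is the reactant? It is an open chain of seven carbons with an oxazole ring on one end. Read it from that end. C9 is a methylene carbon: it bears H9, a second hydrogen, the ring and C2. The ring has five atoms and is joined to C9 through its carbon between nitrogen and oxygen. C2 is double-bonded to C1, C1 is singly bonded to C5, and C5 is double-bonded to C4. C4 carries one hydrogen and a vinyl group, whose two carbons have no labels. So three carbon-carbon double bonds stand in an unbroken row, and C9 is joined to one end of that row. C2-C1 is drawn cis, with C5 and C9 on one side. C5-C4 is drawn cis as well, with C1 and the vinyl group on one side.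

Where does H9 go? It leaves C9 and ends on C4, and the path between those atoms runs through C2, C1 and C5, which keep their own hydrogens. Along that path, C9-C2 rises to a double bond, C2-C1 drops to a single bond, C1-C5 rises to a double bond and C5-C4 drops to a single bond. The vinyl group stays as drawn.

What is new in the product? C4 is now a methylene carbon bearing the former H9, and C9 bears one hydrogen and the ring. The new double bond C1-C5 is drawn cis, and the new double bond C9-C2 is drawn trans, with C1 and the ring on opposite sides.

Gas phase, electronic energies, barriers from the reactant at its lowest located minimum; the geometries come from B3LYP-D3(BJ)/def2-SVP. This step's barrier is 35.3 kcal/mol at B3LYP-D3(BJ)/def2-SVP and 38.7 kcal/mol at ωB97M-V/def2-TZVP: it moves by +3.4 kcal/mol. That move has a median of +3.3 kcal/mol in its class (502 steps computed alike) and runs from +0.8 kcal/mol to +4.5 kcal/mol in eight of ten: this step lies inside that span. In eight of ten or more of these steps the class's median, added to the barrier at B3LYP-D3(BJ)/def2-SVP, gave the barrier at ωB97M-V/def2-TZVP to within 2.5 kcal/mol: on a next step of the class computed alike allow for that much. Held against this step: the sum, 38.6 kcal/mol, lies 0.1 kcal/mol from the barrier at ωB97M-V/def2-TZVP, 38.7 kcal/mol: inside the allowance.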